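`C[C:9](=[O:8])[CH:5]=[C:7]=[O:10].[CH2:1]=[O:4]`

The drawing puts a methyl group on C9, the carbon that carries O8, and two hydrogens on C1. The step as drawn is `C[C:9](=[O:8])[CH:5]=[C:7]=[O:10].[CH2:1]=[O:4]>>C[C:9]1=[CH:5][C:7](=[O:10])[O:4][CH2:1][O:8]1`.

As drawn, from left to right, this step is a [4+2] cycloaddition of an alpha-oxoketene with a carbonyl compound to a 1,3-dioxin-4-one.

On the left, `C[C:9](=[O:8])[CH:5]=[C:7]=[O:10]` is a methyl ketone whose carbonyl carbon C9 is joined to C5, a carbon bearing one hydrogen; C5 is double-bonded to C7, and C7 is double-bonded to O10. Its partner `[CH2:1]=[O:4]` is formaldehyde, with C1 double-bonded to O4. On the right, `C[C:9]1=[CH:5][C:7](=[O:10])[O:4][CH2:1][O:8]1` is a six-membered ring of O8, C9, C5, C7, O4 and C1, with O10 as a carbonyl oxygen on C7 and C1 as a methylene between the two ring oxygens. Two bonds form: O8-C1 joins the ketone oxygen to the formaldehyde carbon, and C7-O4 joins the ketene carbon to the formaldehyde oxygen. C9-C5 rises to a double bond. O8-C9, C5-C7 and C1-O4 each drop to a single bond.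

Reaction energies are differences between the separate, relaxed molecules of the two sides; both levels are run on one set of geometries, from B3LYP-D3(BJ)/def2-SVP; the energies are electronic, in the gas phase. At B3LYP/def2-SVP this step's reaction energy is -33.1 kcal/mol; at B3LYP-D3(BJ)/def2-SVP it is -36.9 kcal/mol: the reaction energy shifts by -3.8 kcal/mol. For this class (473 counted steps), the shift has a median of -6.1 kcal/mol, eight of ten from -7.6 kcal/mol to -4.3 kcal/mol; among those counted, this step lies over that span. With a further step of this class in hand, the class's rule gives its reaction energy at B3LYP-D3(BJ)/def2-SVP as the one at B3LYP/def2-SVP less 6.1 kcal/mol; the margin is 1.8 kcal/mol (how far the span above reaches from its median); the margin tells how well the one level can stand in for the other in this class, not how accurate either is. On this step: -33.1 kcal/mol less 6.1 kcal/mol gives -39.2 kcal/mol; the calculation at B3LYP-D3(BJ)/def2-SVP has -36.9 kcal/mol, 2.3 kcal/mol away, outside the margin.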